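Question: which bonds have to be made and broken in `C[Si-:9](C)[S@@H+:8]C>>C[SiH:9](C)[S:8]C`, and what sits at the reacting atoms on either side?

The step drawn here, read from left to right, is a shift of a hydrogen from sulfur to silicon in the Lewis adduct of a silylene with a single thiol molecule, the second half of the insertion into the S-H bond, computed in the gas phase.

Si9-H8 has to be made and S8-H8 has to be broken, and H8 is the one atom that changes its partner. On the left stands `C[SH+:8][Si-:9](C)C`, a single molecule in which S8 carries a formal positive charge and Si9 a formal negative charge. On the right stands `C[S:8][SiH:9](C)C`, a neutral silane with a methylthio group on Si9 and an isomer of the adduct. Both formal charges are gone on the product side. As drawn, Si9 has three bonds and a lone pair in the adduct, and four bonds and no lone pair in the product, the new bond being Si9-H8. S8 has three bonds and one lone pair in the adduct; with S8-H8 lost, it has two bonds and two lone pairs in the product.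

The level is B3LYP-D3(BJ)/def2-SVP in the gas phase, for geometries and harmonic frequencies too; throughout this class one molecule becomes another; for both reaction energies the reactant side's energy is taken off the product side's: a difference between the reactant and the product, each at its lowest located minimum. This step has an electronic reaction energy of -52.5 kcal/mol; with zero-point energy it stands at -51.7 kcal/mol: a correction of +0.8 kcal/mol. The correction is a change in zero-point energy, the energy that every vibration keeps even at absolute zero: no molecule is gained or lost here, so the correction reflects stiffer or softer vibrations, not more or fewer of them. For the 17,607 computed steps of whatever class in which one molecule becomes another, the largest with 26 non-hydrogen atoms, the corrections have 0.0 kcal/mol as their median, and four in five of them lie from -0.9 kcal/mol to +1.9 kcal/mol; for any such step of a class not counted here the rule by the count of molecules lets the electronic reaction energy stand as the estimate; margin 1.9 kcal/mol. In this class by itself 141 steps are counted: a median correction of +0.8 kcal/mol, with four in five from +0.7 kcal/mol to +1.0 kcal/mol; this step's own correction lies inside that range. For a further step of the class: add 0.8 kcal/mol to its electronic reaction energy to obtain the one with zero-point energy; margin 0.2 kcal/mol, that range's farthest reach from its median, which covers at least four in five of the counted steps; such a margin covers the correction alone and says nothing of how accurate either reaction energy is. On this step the rule by the count of molecules adds nothing: -52.5 kcal/mol against -51.7 kcal/mol computed, 0.8 kcal/mol apart, inside the count's margin of 1.9 kcal/mol. The class's rule on this step: -52.5 kcal/mol plus 0.8 kcal/mol gives -51.7 kcal/mol, which is the computed value to the tenth; the nearer estimate is the class's.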